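For the step `[CH:9]#[N+:5][S-:6].CO/[CH:4]=[CH:7]/C=O>>CO[C@H:4]1[S:6][N:5]=[CH:9][C@@H:7]1C=O`, what does "the barrier" of its saddle point amount to, once the starting point of the count and the level of theory are named?

The alkene `CO/[CH:4]=[CH:7]/C=O` bears a methoxy group on C4 and a formyl group on C7, and each of these two carbons carries one hydrogen. In `[CH:9]#[N+:5][S-:6]`, C9 carries one hydrogen and a triple bond to N5, which bears the positive formal charge, and S6, bonded to N5, bears the negative one. As drawn, from left to right, this step is a 1,3-dipolar cycloaddition of a nitrile sulfide to an alkene.

The drawing asks for two new bonds. C9-C7 forms and S6-C4 forms, so C9 ends up joined to the carbon with the formyl group and S6 to the carbon with the methoxy group. C7-C4 drops to a single bond, and C9-N5 drops to a double bond. The product `CO[C@H]1SN=C[C@@H]1C=O` holds a five-membered ring, with the methoxy group and the formyl group on neighbouring ring carbons.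

How high is the saddle point between these two ends? From which zero does that height run? How far does it move when the level of theory changes on the same geometries?

Energies are given in electronic energy at ωB97M-V/def2-TZVP//B3LYP-D3(BJ)/def2-SVP in the gas phase, unless something else is named, and a barrier is counted from the separated molecules. On that footing the step has a barrier of 9.9 kcal/mol in electronic energy above the separated molecules at ωB97M-V/def2-TZVP//B3LYP-D3(BJ)/def2-SVP in the gas phase.

The separated molecules are one starting point. From a second one, the same saddle point has a barrier of 16.4 kcal/mol in electronic energy above the complex of the two partners at ωB97M-V/def2-TZVP//B3LYP-D3(BJ)/def2-SVP in the gas phase. Counted from the complex of the two partners the barrier in electronic energy at B3LYP-D3(BJ)/def2-SVP in the gas phase is 10.3 kcal/mol higher than counted from the separated molecules. One caution: in a basis of this size each partner borrows the other's basis functions once the two are close, which lowers the complex and the transition state by a few kcal/mol against the separated molecules (basis-set superposition).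

Now the level of theory. The barrier in electronic energy above the separated molecules in the gas phase, always with the saddle point and the minima on both sides as optimised at B3LYP-D3(BJ)/def2-SVP, comes to 4.4 kcal/mol at B3LYP-D3(BJ)/def2-SVP, 11.2 kcal/mol at B3LYP/6-31G(d), 8.4 kcal/mol at ωB97X-D/def2-SVP, 11.6 kcal/mol at ωB97X-D/def2-TZVP and 9.9 kcal/mol at ωB97M-V/def2-TZVP. Each of the other levels can also be set against the geometry's own level. Starting with the first, in electronic energy in the gas phase, the change from B3LYP-D3(BJ)/def2-SVP to B3LYP/6-31G(d)//B3LYP-D3(BJ)/def2-SVP raises the barrier, counted from the separated molecules, by 6.9 kcal/mol. Then, in electronic energy in the gas phase, the change from B3LYP-D3(BJ)/def2-SVP to ωB97X-D/def2-SVP//B3LYP-D3(BJ)/def2-SVP raises the barrier, counted from the separated molecules, by 4.0 kcal/mol. Last, in electronic energy in the gas phase, the change from B3LYP-D3(BJ)/def2-SVP to ωB97X-D/def2-TZVP//B3LYP-D3(BJ)/def2-SVP raises the barrier, counted from the separated molecules, by 7.2 kcal/mol.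

Where does the step lead, once the ring has closed? The path has a reaction energy of -25.1 kcal/mol in electronic energy between the minima at the two ends of the path at B3LYP-D3(BJ)/def2-SVP in the gas phase. The step has a reaction energy of -37.1 kcal/mol in electronic energy between the minima at the two ends of the path at ωB97M-V/def2-TZVP//B3LYP-D3(BJ)/def2-SVP in the gas phase.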